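`C/[C:2](N)=[CH:8]/[C:7](N)=[C:5](N)N`

The question is which bonds change when this open-chain diene closes to a ring, and how far the barrier of the step is corrected. Two amino groups sit on C5, one sits on C7, and one sits on C2, which also carries a methyl group, while C8 carries one hydrogen, as drawn in `C/[C:2](N)=[CH:8]/[C:7](N)=[C:5](N)N>>C[C:2]1(N)[C:5](N)(N)[C:7](N)=[CH:8]1`. This step is classed by the bonds that change in it: a carbon-carbon bond forms, a carbon-carbon single bond becomes a double bond and two carbon-carbon double bonds become single bonds; the other members are steps that start from one molecule, taken from a public data set and computed anew, that share this pattern. Of a structure only the changing bonds, and which of them have an atom in common, decide on membership; 10 non-hydrogen atoms is the largest member's size.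

The reactant is an open-chain conjugated diene whose four-carbon backbone runs C2, C8, C7, C5. Its two double bonds are C2-C8 and C5-C7, and the single bond C7-C8 joins them. C2 and C5 are the two ends of this backbone, and C8 and C7 are its inner atoms. As drawn, the methyl group and C7 stand on opposite sides of the C2-C8 double bond. Reactant and product are isomers. The bond C5-C2 forms between the two ends. C5-C7 drops to a single bond, C2-C8 drops to a single bond, and C7-C8 rises to a double bond. The product is a cyclobutene, with a new four-membered carbon ring. In it, C2 is a saturated carbon bearing the methyl and amino groups, C5 is a saturated carbon bearing two amino groups, and C7 and C8 are the ring's alkene carbons, bearing an amino group and a hydrogen.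

B3LYP-D3(BJ)/def2-SVP, gas phase, for energies, geometries and harmonic frequencies alike; in this class one molecule passes through the saddle point, and both barriers count from the minimum at the reactant end of the path. Vibrations keep half a quantum each even at absolute zero: the zero-point energy; its change on the way to the saddle point goes into the barrier. A correction of -2.0 kcal/mol leads from this step's barrier of 49.6 kcal/mol in electronic energy to 47.6 kcal/mol with zero-point energy. -1.3 kcal/mol is the median correction over 344 of the class's steps, and -1.8 kcal/mol to -0.8 kcal/mol holds four in five of them; the step told here lies under that range. On a further step of the class take 1.3 kcal/mol off the electronic barrier and keep a margin of 0.5 kcal/mol: that held in at least four of five counted steps. 49.6 kcal/mol less 1.3 kcal/mol leaves 48.3 kcal/mol; computed: 47.6 kcal/mol; the gap, 0.7 kcal/mol, lies outside the margin.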